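What is the barrier of the step `CC(=O)O[C:1]1=[CH:2][C:4](=O)[C@@H:9]1F>>CC(=O)O/[C:1]([CH:2]=[C:4]=O)=[CH:9]/F`, from which starting point and at which level is it counted, and where does the step lead?

In the reactant, C1 bears the ester group through its oxygen, C9 bears fluorine and one hydrogen, and C4 is the carbonyl carbon, bonded to C2 and C9. The ring as drawn has four members. The C4-C9 bond breaks, C4-C2 rises to a double bond, C1-C9 rises to a double bond and C2-C1 drops to a single bond. In the product, C4 is the central carbon of a ketene, and C9 still bears fluorine. As drawn, from left to right, this step is an electrocyclic ring opening of a cyclobutenone to a vinylketene.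

The forecaster pictured a concerted conrotatory opening. The forecaster reasoned that fluorine on C9 should rotate outward (a mistake for this step, since the drawn product has fluorine cis to the ketene group, which means inward rotation) and that its lone pairs should help carry positive character at that carbon. Taking the rotation to be outward, it reasoned that both effects would make the barrier lower than for an unsubstituted cyclobutenone. The forecaster judged the effect of the ester group to be mild because that group stands on neither carbon of the breaking bond. For the energy of the step, the forecaster reasoned that the gain from opening the ring would be largely offset by the cost of turning a conjugated ketone into a ketene. It thought that moving fluorine onto a vinylic carbon would be close to neutral. The product was expected to lie slightly above the reactant.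

Unless something else is named, an energy here is an electronic energy at ωB97M-V/def2-TZVP on geometries from B3LYP-D3(BJ)/def2-SVP in the gas phase, and a barrier is counted from the reactant at its lowest located minimum. For this opening the calculation finds a barrier of 35.9 kcal/mol in electronic energy above the reactant at its lowest located minimum at ωB97M-V/def2-TZVP//B3LYP-D3(BJ)/def2-SVP in the gas phase. On the height of the climb, the blind forecast of 26.0 kcal/mol for the barrier in electronic energy above the reactant at its lowest located minimum at ωB97M-V/def2-TZVP//B3LYP-D3(BJ)/def2-SVP in the gas phase was 9.9 kcal/mol too low.

The count can start elsewhere. Taken from the minimum at the reactant end of the path, this saddle point has a barrier of 35.9 kcal/mol in electronic energy above the minimum at the reactant end of the path at ωB97M-V/def2-TZVP//B3LYP-D3(BJ)/def2-SVP in the gas phase.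

The geometries can also carry other levels. The barrier in electronic energy above the reactant at its lowest located minimum in the gas phase, always with the saddle point and the minima on both sides as optimised at B3LYP-D3(BJ)/def2-SVP, comes to 31.7 kcal/mol at B3LYP-D3(BJ)/def2-SVP, 31.1 kcal/mol at B3LYP-D3(BJ)/def2-TZVP, 35.8 kcal/mol at M06-2X/6-31G(d), 36.6 kcal/mol at ωB97X-D/def2-TZVP and 35.9 kcal/mol at ωB97M-V/def2-TZVP. In a first comparison, set against B3LYP-D3(BJ)/def2-SVP, B3LYP-D3(BJ)/def2-TZVP//B3LYP-D3(BJ)/def2-SVP moves the barrier, counted from the reactant at its lowest located minimum, by 0.6 kcal/mol, which counts as about the same, both in electronic energy in the gas phase. In a second, set against B3LYP-D3(BJ)/def2-SVP, M06-2X/6-31G(d)//B3LYP-D3(BJ)/def2-SVP raises the barrier, counted from the reactant at its lowest located minimum, by 4.1 kcal/mol, both in electronic energy in the gas phase. In a third, set against B3LYP-D3(BJ)/def2-SVP, ωB97X-D/def2-TZVP//B3LYP-D3(BJ)/def2-SVP raises the barrier, counted from the reactant at its lowest located minimum, by 4.9 kcal/mol, both in electronic energy in the gas phase.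

The step has a reaction energy in electronic energy between the minima at the two ends of the path at ωB97M-V/def2-TZVP//B3LYP-D3(BJ)/def2-SVP in the gas phase that comes to 3.8 kcal/mol. It also has a reaction energy in electronic energy between the minima at the two ends of the path at B3LYP-D3(BJ)/def2-SVP in the gas phase that comes to 0.0 kcal/mol. The opening further has a reaction energy in electronic energy between the separate, relaxed molecules of the two sides at ωB97M-V/def2-TZVP//B3LYP-D3(BJ)/def2-SVP in the gas phase that comes to 3.1 kcal/mol. The blind forecast of 1.0 kcal/mol for the reaction energy in electronic energy between the separate, relaxed molecules of the two sides at ωB97M-V/def2-TZVP//B3LYP-D3(BJ)/def2-SVP in the gas phase was 2.1 kcal/mol too low.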